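Notes to self on the ring closure `O([O-:2])[NH+:6]=[CH2:8]>>O1[O:2][CH2:8][NH:6]1`. What the forecaster could see: the two drawn structures, the list of bonds that change, the level of theory and the medium. What it could not see: any energy, any length, any bond order from the calculation.

Reading the structures. The reactant `[CH2:8]=[NH+:6]O[O-:2]` carries a formal negative charge on the terminal oxygen O2 and a formal positive charge on N6, and N6 is drawn with a double bond to the methylene carbon C8. In the product `[CH2:8]1[NH:6]O[O:2]1` both formal charges are gone and the molecule is a four-membered ring of one carbon, one nitrogen and two oxygens. One bond is new: C8-O2 forms. Nothing breaks. C8-N6 drops to a single bond.

Now the forecast. The forecaster reasoned that the anionic oxygen would swing round and add to an electrophilic iminium carbon. It reasoned that the oxygen should be a good nucleophile, and that a charge-separated species in the gas phase should lie above its neutral ring. Against that, the forecaster thought the chain would have to bend for O2 to reach C8, that closing a small ring would cost energy, and that the pi bond between carbon and nitrogen would be given up. The forecaster concluded that the closure should be accessible but should still have a barrier to cross. On the look of the saddle point, the forecaster argued that release of energy would pull it toward the reactant side, while the bending of the chain would push it back toward the middle. The guessed position was central. The forecaster pictured the new carbon-oxygen contact as longer than the finished bond would be, but expected it to lie within bonding range.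

Then the calculation, geometry at the start. The optimised saddle point has C8-O2 measuring 2.02 Å at the transition state, against C8-O2 measuring 1.44 Å at the product end of the path. On that distance: the blind forecast of 1.95 Å for C8-O2 at the transition state is 0.07 Å shorter than the calculated value and counts as a hit. The mode that carries the closure shows up as a single imaginary frequency of 708i cm-1, and the path has a single stage.

Next question: how far has the bonding come at that point? A convention is needed here: by bond order is meant the Wiberg bond order in the IAO basis, by charge the IAO charge, at B3LYP-D3(BJ)/def2-SVP. The saddle point shows a C8-O2 bond order of 0.50 at the transition state and a C8-N6 bond order of 1.36. As a share of the whole change, C8-O2 stands at 38% of its change in bond order. The blind forecast that the transition state would be central does not hold: the transition state is early.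

Charges, each beside its reactant value. O2 carries a charge of -0.47 e on O2 at the reactant end of the path and a charge of -0.39 e on O2 at the transition state. C8 carries a charge of -0.24 e on C8 at the reactant end of the path and a charge of -0.05 e on C8 at the transition state.

Energies come at the end. Convention for these: what follows is electronic energy at ωB97M-V/def2-TZVP on geometries from B3LYP-D3(BJ)/def2-SVP in the gas phase wherever nothing else is named, with each barrier counted from the minimum at the reactant end of the path. Between the two minima the calculation finds a reaction energy in electronic energy between the minima at the two ends of the path at ωB97M-V/def2-TZVP//B3LYP-D3(BJ)/def2-SVP in the gas phase that comes to -16.8 kcal/mol. The climb to the saddle point comes out as a barrier in electronic energy above the minimum at the reactant end of the path at ωB97M-V/def2-TZVP//B3LYP-D3(BJ)/def2-SVP in the gas phase that comes to 24.7 kcal/mol. For the height of that climb, the blind forecast of 17.0 kcal/mol for the barrier in electronic energy above the minimum at the reactant end of the path at ωB97M-V/def2-TZVP//B3LYP-D3(BJ)/def2-SVP in the gas phase lies 7.7 kcal/mol under the calculated value.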